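The exam question asks, for the step `COC(=O)c1ccc(-c2cccc[c:7]2[N+:6]#[C-:1])cc1>>COC(=O)c1ccc(-c2cccc[c:7]2[C:1]#[N:6])cc1`, which bonds change, how high the barrier is, and where along the path the transition state stands.

The bond that has to be made is C7-C1, and the bond that has to be broken is C7-N6. The step drawn here, read from left to right, is a rearrangement of an isocyanide to a nitrile.

The answer starts from the structures. C7 is a carbon of a benzene ring, and its neighbour in that ring carries the other benzene ring. That other ring holds the methyl ester group para to the link between the two rings. Each ring has six atoms. In the reactant, C7 is bonded to N6, N6 bears a formal positive charge, and the terminal atom C1 bears a formal negative charge. In the product, C7 is bonded to C1, N6 is the terminal atom, and neither atom bears a formal charge. A triple bond joins C1 and N6 on both sides of the arrow, so the two atoms stay joined as drawn, and the group changes the atom by which it is attached to C7. The same atoms stand on both sides, so nothing enters or leaves as drawn. No bond of the ester group or of the other ring changes.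

Three questions stay open. How high does the energy stand along the way? Where does the transition state lie? And do the two bonds change together or one after the other?

Unless something else is named, an energy here is an electronic energy at B3LYP-D3(BJ)/def2-SVP in the gas phase, and a barrier is counted from the minimum at the reactant end of the path. Bond orders are Wiberg bond orders in the IAO basis.

The two changing bonds share C7, so the distances from C7 to C1 and from C7 to N6 are the ones to read along the path. At 25% of the stretch of the path in which the bonds change the electronic energy at B3LYP-D3(BJ)/def2-SVP in the gas phase is 31.5 kcal/mol above the minimum at the reactant end of the path, with C7-C1 at 2.03 Å (bond order 0.19), C7-N6 at 1.49 Å (0.86).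

Next comes the top of the path. The transition state comes at 63% of the stretch of the path in which the bonds change, and judged by how far the bond changes have come, the transition state is late. The height of that saddle point answers the question of the barrier. The calculation finds a barrier in electronic energy above the minimum at the reactant end of the path at B3LYP-D3(BJ)/def2-SVP in the gas phase that comes to 42.2 kcal/mol. Right beside that comes a barrier in electronic energy above the minimum at the reactant end of the path at ωB97M-V/def2-TZVP//B3LYP-D3(BJ)/def2-SVP in the gas phase that comes to 37.2 kcal/mol.

How many stages does the path have? The path has a single stage.

Now the two bonds, each taken on its own. For these two, C7-C1 reaches half of its change at 53% of the stretch of the path in which the bonds change, and C7-N6 reaches half of its change at 57% of that stretch.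

The next thing to look at is C7 once more, with the same two distances, on the far side of the saddle point. At 97% of the stretch of the path in which the bonds change the electronic energy at B3LYP-D3(BJ)/def2-SVP in the gas phase is 21.9 kcal/mol above the minimum at the reactant end of the path, with C7-C1 at 1.49 Å (bond order 0.99), C7-N6 at 2.21 Å (0.06). At 97% of that stretch the path is not yet at its end: the energy there lies 41.3 kcal/mol above the minimum at the product end of the path. The step has a reaction energy in electronic energy between the minima at the two ends of the path at B3LYP-D3(BJ)/def2-SVP in the gas phase that comes to -19.4 kcal/mol.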